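`CO[C:4]1=[C:9](C)[CH2:5]C[CH2:1]1`

If I take this ring and change the level of theory, how far does the barrier for its step differ?

Let's start with what the drawing tells us, before any energy. The ring has five atoms, all of them carbon. A methoxy group sits on C4 and a methyl group on C9, and those two carbons share the ring's double bond. C1 stands next to C4 and carries H1. C5 stands next to C9 and carries H5. An unlabelled methylene links C1 and C5.

Now here is the step as drawn: `CO[C:4]1=[C:9](C)[CH2:5]C[CH2:1]1>>CO[C:4]1=[CH:1]C[CH:5]=[C:9]1C.[H][H]`. As drawn, from left to right, this step is a loss of dihydrogen from a five-membered ring (a 1,4-elimination across the ring). Follow the labels across the arrow: H5-C5 and C1-H1 break, and H5-H1 forms. In the ring, C9-C4 drops to a single bond, while C5-C9 and C4-C1 each rise to a double bond.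

The saddle point and the minima on both sides were optimised at B3LYP-D3(BJ)/def2-SVP, in the gas phase. Every other level is a single point on those geometries. That leaves some open questions. What does each of the other levels do to the barrier? How high is the barrier at each of them? And what energy lies between the two sides of the reaction?

Unless something else is named, barriers are counted from the reactant at its lowest located minimum and given in electronic energy, in the gas phase, at B3LYP-D3(BJ)/def2-SVP. Let's take the shifts one at a time, beginning with the level that shares a basis set with the geometry's own level: going from B3LYP-D3(BJ)/def2-SVP to B3LYP/def2-SVP//B3LYP-D3(BJ)/def2-SVP, in electronic energy in the gas phase, raises the barrier, counted from the reactant at its lowest located minimum, by 2.1 kcal/mol. Two levels come next, built on one functional, each with its own basis set. For the first of the pair, going from B3LYP-D3(BJ)/def2-SVP to M06-2X/6-311+G(d,p)//B3LYP-D3(BJ)/def2-SVP, in electronic energy in the gas phase, raises the barrier, counted from the reactant at its lowest located minimum, by 5.2 kcal/mol. For the second, going from B3LYP-D3(BJ)/def2-SVP to M06-2X/6-31G(d)//B3LYP-D3(BJ)/def2-SVP, in electronic energy in the gas phase, raises the barrier, counted from the reactant at its lowest located minimum, by 6.8 kcal/mol. The remaining level brings a third functional and a basis set of its own: going from B3LYP-D3(BJ)/def2-SVP to ωB97X-D/def2-TZVP//B3LYP-D3(BJ)/def2-SVP, in electronic energy in the gas phase, raises the barrier, counted from the reactant at its lowest located minimum, by 5.5 kcal/mol.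

With the shifts in hand, we can write out the barriers themselves, opening with the geometry's own level and then keeping the same order: on the geometries optimised at B3LYP-D3(BJ)/def2-SVP, the saddle point's and those of the minima on both sides, the barrier in electronic energy above the reactant at its lowest located minimum in the gas phase comes to 59.8 kcal/mol at B3LYP-D3(BJ)/def2-SVP, 61.9 kcal/mol at B3LYP/def2-SVP, 65.0 kcal/mol at M06-2X/6-311+G(d,p), 66.6 kcal/mol at M06-2X/6-31G(d) and 65.3 kcal/mol at ωB97X-D/def2-TZVP.

That leaves the third question, which compares the ring on one side with the two product molecules on the other. The list opens, in the same order of levels, with a reaction energy of 29.2 kcal/mol in electronic energy between the separate, relaxed molecules of the two sides at B3LYP-D3(BJ)/def2-SVP in the gas phase. Next comes a reaction energy of 27.8 kcal/mol in electronic energy between the separate, relaxed molecules of the two sides at B3LYP/def2-SVP//B3LYP-D3(BJ)/def2-SVP in the gas phase. The pair built on one functional gives a reaction energy of 28.9 kcal/mol in electronic energy between the separate, relaxed molecules of the two sides at M06-2X/6-311+G(d,p)//B3LYP-D3(BJ)/def2-SVP in the gas phase, and then a reaction energy of 31.9 kcal/mol in electronic energy between the separate, relaxed molecules of the two sides at M06-2X/6-31G(d)//B3LYP-D3(BJ)/def2-SVP in the gas phase. The list closes with a reaction energy of 30.3 kcal/mol in electronic energy between the separate, relaxed molecules of the two sides at ωB97X-D/def2-TZVP//B3LYP-D3(BJ)/def2-SVP in the gas phase.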